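Which bonds are made and which are lost in the step `c1c[c:1]([N:7]=[N+:2]=[N-:8])[n:4]cc1C1CCCC1>>c1c[c:1]2[n:7][n:2][n:8][n:4]2cc1C1CCCC1`, and what stands on each side of it? As drawn, from left to right, this step is an azide-tetrazole ring closure. N4-N8 is the bond that has to be made, between the ring nitrogen N4 and the terminal azide nitrogen N8; the drawing marks no bond as broken outright. The reactant is a pyridine: a six-membered ring of five carbons and the nitrogen N4. C1, the ring carbon bonded to N4, carries the azide chain N7, N2, N8, attached through N7. N2 bears a positive formal charge and N8 a negative one, while N4 is neutral and carries no substituent, its two ring neighbours being C1 and a ring carbon with one hydrogen. A cyclopentyl group stands on the ring carbon two atoms along from N4. The product is a fused bicycle with no formal charges: a new five-membered tetrazole ring, made up of C1, N7, N2, N8 and N4, holds four nitrogens and one carbon and shares the C1-N4 edge with the six-membered ring. C1-N7, a single bond in the azide, gains double-bond character in the tetrazole. N2-N8, drawn double in the azide, is a ring bond of the tetrazole in the product. Both levels are run on one set of geometries, from B3LYP-D3(BJ)/def2-SVP; each reaction energy is taken between the reactant and the product, each at its lowest located minimum; the comparison is of electronic energies in the gas phase. This step's reaction energy reads 1.5 kcal/mol at B3LYP/def2-SVP and 0.6 kcal/mol at B3LYP-D3(BJ)/def2-SVP: the reaction energy shifts by -0.9 kcal/mol. In this class, with 401 steps counted, the same change of level shifts the reaction energy by -0.8 kcal/mol in the median, by -1.2 kcal/mol to -0.3 kcal/mol in eight of ten; among those counted, this step lies inside that span. On a further step of the class, take 0.8 kcal/mol off its reaction energy at B3LYP/def2-SVP to estimate the one at B3LYP-D3(BJ)/def2-SVP, with a margin of 0.5 kcal/mol, that span's farthest reach from its median; that margin is on the change of level alone. Worked on this step, 1.5 kcal/mol less 0.8 kcal/mol makes 0.7 kcal/mol, against 0.6 kcal/mol at B3LYP-D3(BJ)/def2-SVP, 0.1 kcal/mol away, inside the margin. This step's reaction energy is better taken from ωB97M-V/def2-TZVP, which on the same geometries gives -5.3 kcal/mol. In electronic energy the step is therefore downhill, not uphill.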